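Bonds to make in `C=C[C:7]#[N+:9][O-:2].C[N:5](C)/[CH:8]=[CH:3]/C=O>>C=C[C:7]1=[N:9][O:2][C@H:3](C=O)[C@H:8]1[N:5](C)C`: C7-C8 and O2-C3, and no bond breaks as drawn. What gives way is bond order. C7-N9 is a triple bond on the left and a double bond on the right. C8-C3 drops to a single bond. N9-O2 and N5-C8 are drawn single on both sides.

Now the reactants, atom by atom. One is a nitrile oxide: a vinyl group on C7, C7 triple-bonded to N9, and N9 single-bonded to O2, which ends the chain. N9 carries a formal positive charge and O2 a formal negative charge. The other is a short chain: N5 carries two methyl groups and is attached to C8, C8 is double-bonded to C3, and C3 bears a formyl group. That double bond is drawn E, and C8 and C3 each have one hydrogen.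

Now connect them. C7 and O2, the two ends of the nitrile oxide unit, take up the new bonds, and they go to the two ends of the C8-C3 double bond. The pairing as drawn is specific: C7 goes to C8, the carbon with the dimethylamino group, and O2 goes to C3, the carbon with the formyl group. Count round the product ring: C7, C8, C3, O2, N9, then back to C7. That makes a five-membered ring with one double bond, C7-N9. The formal charges on N9 and O2 are gone in the product. C3 and C8 are now ring stereocentres, each still with its hydrogen. The vinyl group stays on C7 as a substituent.

Both new bonds belong to the same step, so one saddle point links the reactants to the product. At that saddle point five of the six labelled atoms form a ring, N5 stands outside it, and N5-C8 is the changing bond that lies outside: its computed order changes, though it is drawn single on both sides. At the saddle point the formyl group's C=O lies s-cis to the reacting C8-C3 double bond.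

Energies are electronic, at B3LYP-D3(BJ)/def2-SVP; the barrier is counted from the complex of the two partners; each number in a solvent rests on single points at the gas-phase geometries and is set against the gas phase; 0.5 kcal/mol or less counts as about the same.

For this step the calculation gives a barrier of 29.0 kcal/mol in the gas phase.

In kcal/mol, acetonitrile moves the barrier down 0.4 in the conductor-like model and down 0.5 in SMD, toluene down 0.2 and 0.0: none by more than 0.5, so all four count as about the same as in the gas phase.

By charge is meant the IAO charge.

The labelled atoms are C7, N9 and O2 of the nitrile oxide unit and C8, C3 and N5 of the chain, and the bonds that change at them are C7-C8, O2-C3, C7-N9, C8-C3 and, in computed bond order though not as drawn, N9-O2 and N5-C8.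

At the transition state the labelled atoms bear 0.23 e less charge, signs aside, than at the reactant end of the path.

Of every 100 of the 7,221 steps computed alike whose labelled atoms bear over 0.10 e less charge, signs aside, at the transition state, acetonitrile in the conductor-like model lowers the barrier in 31, leaves it about the same in 37 and raises it in 32: this step is one of the 37 with about the same barrier; in SMD acetonitrile leaves this step's barrier about the same.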